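`Fc1ccc([C+]([CH:1]=[CH2:7])[CH:8]=[CH2:4])cc1>>Fc1ccc(C2=[CH:8][CH2:4][CH2:7][CH+:1]2)cc1`

`FC(F)[C+]([CH:1]=[CH2:7])[CH:8]=[CH2:4]>>FC(F)C1=[CH:8][CH2:4][CH2:7][CH+:1]1`

Each of the two reactions drawn here, read from left to right, is a 4 pi electrocyclic ring closure of a pentadienyl cation.

Both the 4-fluorophenyl member and the difluoromethyl member start from the same core: an open chain of five carbons, with a positive charge drawn on the middle carbon and a vinyl arm on each side of it. One arm is C1 double-bonded to C7, the other is C8 double-bonded to C4. C7 and C4 are the two methylene ends of the chain. In both reactions one bond forms, C7-C4, and it joins those two ends. No bond breaks outright. C7-C1 drops to a single bond and C8-C4 drops to a single bond. In the product the middle carbon carries a double bond to C8, and the positive charge is drawn on C1. The one thing changed between the members is the group on the middle carbon: a 4-fluorophenyl ring in one, a difluoromethyl group in the other. That group stands on neither C7 nor C4, and on neither of their neighbours: C1 or C8 lies between the middle carbon and each end. Each product is a cyclopentenyl cation, a five-membered carbon ring with one double bond, and the changed group stays on its original carbon, now a ring atom.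

Every barrier below is an electronic energy at B3LYP-D3(BJ)/def2-SVP; either member's barrier starts from the reactant at its lowest located minimum; two barriers that lie 1.0 kcal/mol or less apart count as too close to call; the geometries come from the gas phase for both media.

The 4-fluorophenyl member comes to a barrier of 14.9 kcal/mol in the gas phase, the difluoromethyl member to one of 6.1 kcal/mol; between the two lies a gap of 8.8 kcal/mol, the difluoromethyl member being the lower.

The barriers in a conductor-like polarizable continuum model of toluene are 12.5 kcal/mol for the 4-fluorophenyl member and 4.5 kcal/mol for the difluoromethyl member: the difluoromethyl member has the lower barrier, by 8.0 kcal/mol.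

Between the gas phase and the conductor-like model of toluene the two barriers move by -2.4 kcal/mol (the 4-fluorophenyl member) and -1.6 kcal/mol (the difluoromethyl member); taken as the difluoromethyl member's barrier less the 4-fluorophenyl member's, the gap is -8.8 kcal/mol in the gas phase and -8.0 kcal/mol in the conductor-like model of toluene, a move of 0.8 kcal/mol.

Over 72 counted pairs, made of 38 reactions of this class, barriers move by 1.9 kcal/mol in the median, gaps by 0.6 kcal/mol, each taken without its sign; in eight of ten pairs the gap moves by 1.1 kcal/mol at most; 61 of the pairs have a gap that is called in the gas phase: in the conductor-like model of toluene the order is kept in 59 of these, turned round in none and too close to call in 2; the class's count takes in this pair too.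

As for a further pair of this class, the estimate of the gap in the conductor-like model of toluene is the gap in the gas phase, to within 1.1 kcal/mol in eight cases of ten; against a gap's 0.6 kcal/mol, a barrier's own median move is 1.9 kcal/mol: twice as much or more; how true the continuum model is lies outside these numbers.

This pair's gap moves by 0.8 kcal/mol, within the allowance of 1.1 kcal/mol; the order of the two holds, with the difluoromethyl member the lower in the gas phase as in the conductor-like model of toluene.

How often such an estimate holds was counted on some computed cases of the class; for further cases it may hold less often.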